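In `C[N:3]1[C:9](=[O:4])[C:1](=[O:8])[CH:5]=[C:10]1c1ncco1>>C/[N:3]=[C:10](\c1ncco1)[CH:5]=[C:1]=[O:8].[C-:9]#[O+:4]` the bonds that have to be broken are N3-C9 and C9-C1, and no new bond has to be made between atoms that start apart. As drawn, from left to right, this step is a loss of carbon monoxide from a pyrrole-2,3-dione to an imidoylketene.

The reactant is a five-membered ring of N3, C9, C1, C5 and C10. N3 carries a methyl group and is bonded to two ring carbons, C9 and C10. C9 is a carbonyl carbon bearing O4, and its neighbour C1 is also a carbonyl carbon, bearing O8, so the ring holds two carbonyl groups side by side. C5 carries one hydrogen and is joined to C10 by a double bond. C10 also carries the oxazole ring, attached through the carbon that lies between that ring's nitrogen and oxygen. The oxazole ring, the methyl group and the hydrogen on C5 are untouched as drawn.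

With N3-C9 and C9-C1 broken, C9 is out of the ring with O4 still on it, and the five-membered ring is gone. C9-O4 rises to a triple bond, and these two atoms make up the separate molecule of carbon monoxide, drawn with a formal negative charge on C9 and a formal positive charge on O4. What remains is an open chain running from N3 through C10 and C5 to C1. In that chain N3-C10 rises to a double bond, giving an imine nitrogen that keeps its methyl group. C5-C10 drops to a single bond. C1-C5 rises to a double bond. C1-O8 is drawn as a double bond on both sides of the arrow, and C1 is now the central carbon of a ketene, with C5 and O8 as its two neighbours.

In this class one molecule passes through the saddle point; level, geometries and harmonic frequencies: B3LYP-D3(BJ)/def2-SVP; an ideal gas, 298.15 K, 1 atm; barriers count from the reactant at its lowest located minimum. Added here are the changes in zero-point energy and thermal enthalpy and the entropy term, which is minus the temperature times the change in entropy. A correction of -5.2 kcal/mol leads from 45.5 kcal/mol in electronic energy to 40.3 kcal/mol in free energy. One molecule keeps its translation and nearly all its rotation: the entropy term alone comes to -2.4 kcal/mol. In the 176 reactions counted for this class the median correction is -4.8 kcal/mol, four in five from -5.5 kcal/mol to -4.2 kcal/mol; here it lies inside that range. Among these reactions a correction of -4.8 kcal/mol brought the electronic barrier to the one in free energy, within a margin of 0.7 kcal/mol, in at least four cases in five. What the median correction gives here, 40.7 kcal/mol, misses the computed 40.3 kcal/mol by 0.4 kcal/mol: inside the margin.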